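What happens to the atoms of this allylsilane in this step, and how high is its barrier?

Look at the groups on the reacting atoms in `C/[CH:7]=[CH:4]/[CH2:9][SiH2:1]c1ccccc1>>C[C@H:7]([CH:4]=[CH2:9])[SiH2:1]c1ccccc1`: a phenyl ring and two hydrogens on Si1, two hydrogens on C9, one hydrogen on C4, and a methyl group and one hydrogen on C7.

As drawn, from left to right, this step is a 1,3-silyl shift of an allylsilane.

In the reactant the silicon is joined to the carbon chain through C9, a methylene carbon. C9 is bonded to C4, and C4 carries the double bond to C7. That double bond is drawn trans, with C9 and the methyl group on opposite sides of it. The silicon therefore stands on one end of a three-carbon chain, and the methyl group is attached to the other end.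

Now read the two sides of the reaction against each other. Si1-C7 forms, a new bond from the silicon to the carbon that carries the methyl group. Si1-C9 breaks in the same step. C9-C4 rises to a double bond, and C4-C7 drops to a single bond. Every hydrogen stays on the atom that held it in the reactant, and the phenyl ring stays on Si1.

What is new in the product, `[CH2:9]=[CH:4][C@@H:7](C)[SiH2:1]c1ccccc1`, is a terminal vinyl group, with C9 as its methylene end, and a stereocentre at C7, which now bears the silicon, the methyl group, one hydrogen and C4.

Counted from the reactant at its lowest located minimum: electronic energies, gas phase, geometries from B3LYP-D3(BJ)/def2-SVP throughout.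

This step's barrier is 48.7 kcal/mol at B3LYP-D3(BJ)/def2-SVP and 46.1 kcal/mol at ωB97M-V/def2-TZVP: it moves by -2.6 kcal/mol.

For that change the class's median is -1.5 kcal/mol over 138 steps computed alike; eight of ten lie between -2.7 kcal/mol and 0.0 kcal/mol; this step lies inside that span.

In eight of ten or more of these steps the class's median, added to the barrier at B3LYP-D3(BJ)/def2-SVP, gave the barrier at ωB97M-V/def2-TZVP to within 1.5 kcal/mol: on a next step of the class computed alike allow for that much.

For this step the sum is 47.2 kcal/mol and the barrier at ωB97M-V/def2-TZVP 46.1 kcal/mol: 1.1 kcal/mol apart, within the allowance; taken as it is, the barrier at B3LYP-D3(BJ)/def2-SVP misses that at ωB97M-V/def2-TZVP by 2.6 kcal/mol; this step is itself among the 138 steps counted.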